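What could the forecaster see, and what not? It had the drawn structures, the list of bonds that change, and the questions put to it. It had no number from any calculation.

What do the structures say? The reactant is `N#[C:4][NH:9][CH2:2][NH2:3]`. In it N9 carries both the cyano carbon C4 and the methylene carbon C2, and C2 carries the amino nitrogen N3. The products are `[NH:9]=[CH2:2]` and `N#[C:4][NH2:3]`. Set side by side, the drawings show that N3-C4 forms, that N9-C4 breaks, that C2-N3 breaks, and that C2-N9 rises to a double bond. The four labelled atoms C2, N3, C4 and N9 make up a ring of four atoms at the transition state.

How did the forecaster come to its barrier? The forecaster reasoned that the cyano carbon would attract the lone pair of N3. It thought that the new contact could be set up while the old ones were only partly given up. The forecaster pictured N9 pushing its recovered lone pair toward C2 and expelling N3. Against this, the forecaster judged that a small cyclic arrangement should be costly, and it reasoned that a carbon-nitrogen single bond would have to be given up with limited help from the new imine. From these two sides it guessed a height for the barrier.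

Where did it put the transition state? The forecaster argued that making and breaking should be coupled evenly around the ring, so it expected a central transition state. It expected C2-N3 to be stretched clearly beyond a single bond. It expected N9-C4 to be lengthened by a smaller amount from a short value in the reactant.

Whose numbers come next, and of what kind?

The RGD1 data set reports no path followed from this saddle point at a DFT level; it assigned the saddle point to this reaction with a trained classifier. The saddle point and the energies are the set's: electronic energies at B3LYP-D3/TZVP in the gas phase, each side as the set optimised it, each molecule on its own. Ours, at B3LYP-D3(BJ)/def2-SVP on the set's geometries, are the bond orders (Wiberg, IAO basis) and the IAO charges.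

What does the ring look like at the saddle point? The calculation gives 1.50 Å for N3-C4 and 1.72 Å for N9-C4 and 1.89 Å for C2-N3 at the transition state. On the two breaking bonds: C2-N3 at the transition state, 1.89 Å, is longer than N9-C4, 1.72 Å.

How much bonding is left in each, and how much is there in the new one? The calculation gives a bond order of 0.57 for N9-C4 at the transition state and a bond order of 0.54 for C2-N3. For the forming bond it gives a bond order of 0.87 for N3-C4, and for the imine bond a bond order of 1.31 for C2-N9.

How far has each bond come? On the new bond: N3-C4 has made 71% of its change in bond order. On the two breaking bonds: N9-C4 has made 52% of its change in bond order, and C2-N3 has made 49% of its change in bond order. Over all three, the three forming and breaking bonds have made 58% of their change in bond order on average. The calculation also gives a synchronicity of 0.88 at the transition state.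

Where does the charge sit in the ring? The two nitrogen atoms carry -0.46 e on N9 at the transition state and -0.39 e on N3. The two carbon atoms carry 0.18 e on C4 and -0.02 e on C2.

How high is the saddle point? The calculation gives a barrier above the reactant that comes to 70.3 kcal/mol.

What does the reaction cost as a whole? The calculation gives a reaction energy that comes to 17.6 kcal/mol.

And the way back? For the reverse reaction the calculation gives a 52.7 kcal/mol reverse barrier above the separate products.

What became of the forecast, item by item? On the look of the transition state: the blind forecast that the transition state would be central holds: this is a central transition state.

On the bond from N9 to the cyano carbon: the blind forecast of 1.75 Å for N9-C4 at the transition state was 0.03 Å too long, which counts as a hit.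

On the bond from the methylene carbon to N3: the forecast of 2.00 Å for C2-N3 was 0.11 Å too long, which counts as a hit.

On the height of the saddle point: the blind forecast of 45.0 kcal/mol for the barrier was 25.3 kcal/mol too low.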